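The bonds to make in `C[C:4]#[N+:2][O-:7].CC[C:5](C(F)F)=[O:1]>>CC[C@@:5]1(C(F)F)[O:7][N:2]=[C:4](C)[O:1]1` are C4-O1 and O7-C5. The step drawn here, read from left to right, is a 1,3-dipolar cycloaddition of a nitrile oxide to a carbonyl group. Along the way, O1-C5 drops to a single bond, and C4-N2 goes from a triple to a double bond. C4 carries the methyl group, and C5 carries the ethyl and difluoromethyl groups. The product is a ring of five atoms: C5, O7, N2, C4 and O1.

Before I plan around this step, I want to know how high the climb is. What does "the barrier" mean for one saddle point? Which kind of energy is being quoted, and from which starting point is it counted?

To begin with a plain number, what follows is electronic energy at ωB97M-V/def2-TZVP on geometries from B3LYP-D3(BJ)/def2-SVP in the gas phase, with each barrier counted from the separated molecules, wherever nothing else is named. For this step, that convention lands on an 8.3 kcal/mol barrier at ωB97M-V/def2-TZVP//B3LYP-D3(BJ)/def2-SVP in the gas phase, in electronic energy, above the separated molecules. A synthetic chemist works with real molecules at a real temperature, and I go up the ladder of energies one rung at a time. The first rung is a 9.3 kcal/mol barrier at ωB97M-V/def2-TZVP//B3LYP-D3(BJ)/def2-SVP in the gas phase, in electronic energy with zero-point energy, above the separated molecules. The second rung is an 8.6 kcal/mol barrier at ωB97M-V/def2-TZVP//B3LYP-D3(BJ)/def2-SVP in the gas phase, in enthalpy, above the separated molecules.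

The free energy of activation is the free-energy gap between the starting molecules in their standard state and the saddle point, the quantity that enters the rate equation. The third rung is a 21.5 kcal/mol barrier at ωB97M-V/def2-TZVP//B3LYP-D3(BJ)/def2-SVP in the gas phase, in free energy (harmonic, 1 atm), above the separated molecules. A different treatment of the low modes gives a 21.8 kcal/mol barrier at ωB97M-V/def2-TZVP//B3LYP-D3(BJ)/def2-SVP in the gas phase, in free energy (low modes after Grimme, 1 atm), above the separated molecules. A different standard state turns the harmonic figure into a 19.6 kcal/mol barrier at ωB97M-V/def2-TZVP//B3LYP-D3(BJ)/def2-SVP in the gas phase, in free energy (harmonic, 1 M), above the separated molecules. With both changes in place, the calculation ends at a 19.9 kcal/mol barrier at ωB97M-V/def2-TZVP//B3LYP-D3(BJ)/def2-SVP in the gas phase, in free energy (low modes after Grimme, 1 M), above the separated molecules.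

All of those figures start from the separated molecules. The two partners can also meet and sit as a complex, and that complex is a second place to start counting. From there, the climb is a 15.1 kcal/mol barrier at ωB97M-V/def2-TZVP//B3LYP-D3(BJ)/def2-SVP in the gas phase, in electronic energy, above the complex of the two partners. Its free-energy counterpart is a 19.0 kcal/mol barrier at ωB97M-V/def2-TZVP//B3LYP-D3(BJ)/def2-SVP in the gas phase, in free energy (harmonic, 1 atm), above the complex of the two partners. For the gap between the two zeros, counted from the complex of the two partners the barrier in electronic energy at B3LYP-D3(BJ)/def2-SVP in the gas phase is 8.3 kcal/mol higher than counted from the separated molecules. One caution: in a basis of this size each partner borrows the other's basis functions once the two are close, which lowers the complex and the transition state by a few kcal/mol against the separated molecules (basis-set superposition).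

Where does the step lead? The step shows a -36.2 kcal/mol reaction energy at ωB97M-V/def2-TZVP//B3LYP-D3(BJ)/def2-SVP in the gas phase, in electronic energy, between the minima at the two ends of the path. The path shows a -27.7 kcal/mol reaction energy at B3LYP-D3(BJ)/def2-SVP in the gas phase, in electronic energy, between the minima at the two ends of the path.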